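`CO[C:8]([O:7][CH2:9][C:3](OC(C)(C)C)=[CH2:5])=[S:6]`

A: Start with the groups. A methoxy group sits on C8, which also carries S6 as a thione sulfur and O7 as the link to C9. A tert-butoxy group sits on C3, which stands between the methylene C9 and the methylene end C5. The step as drawn is `CO[C:8]([O:7][CH2:9][C:3](OC(C)(C)C)=[CH2:5])=[S:6]>>CO[C:8](=[O:7])[S:6][CH2:5][C:3](OC(C)(C)C)=[CH2:9]`.

B: What has to change?

A: S6-C5 forms and O7-C9 breaks. C8-O7 rises to a double bond and S6-C8 drops to a single bond. C9-C3 rises to a double bond and C3-C5 drops to a single bond. As drawn, from left to right, this step is a concerted [3,3] rearrangement of an O-allylic thiono compound to the S-allylic thiolo compound. At the saddle point the reacting atoms form a ring of six atoms, a chair.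

B: What would one expect from the structures alone?

A: The forecaster reasoned that the tert-butoxy group would polarize the alkene and raise the electron density at C5. That should help the sulfur S6 bond to C5. It reasoned that lone-pair donation from that oxygen would ease positive character building at C3, but this premise is mistaken, since an allyl unit takes up such charge at its ends, here C5 and C9, rather than at its middle carbon. The forecaster concluded that the group should lower the barrier. As for the driving force, the forecaster reasoned that a weak thiocarbonyl pi bond would give way to a strong carbonyl. It expected the step to run downhill, with that carbonyl as the main source of stabilization.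

B: How high is the climb, then?

A: From here on, energies are given in electronic energy at ωB97M-V/def2-TZVP//B3LYP-D3(BJ)/def2-SVP in the gas phase, unless something else is named, and a barrier is counted from the reactant at its lowest located minimum. The calculation gives a barrier of 33.4 kcal/mol in electronic energy above the reactant at its lowest located minimum at ωB97M-V/def2-TZVP//B3LYP-D3(BJ)/def2-SVP in the gas phase. The blind forecast of 22.0 kcal/mol for the barrier in electronic energy above the reactant at its lowest located minimum at ωB97M-V/def2-TZVP//B3LYP-D3(BJ)/def2-SVP in the gas phase came out 11.4 kcal/mol too low.

B: Is there a second place to count from?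

A: The path has its own end, and from there the count comes to a barrier of 33.4 kcal/mol in electronic energy above the minimum at the reactant end of the path at ωB97M-V/def2-TZVP//B3LYP-D3(BJ)/def2-SVP in the gas phase.

B: And with other levels on the same geometries?

A: The barrier in electronic energy above the reactant at its lowest located minimum in the gas phase, always with the saddle point and the minima on both sides as optimised at B3LYP-D3(BJ)/def2-SVP, comes to 28.1 kcal/mol at B3LYP-D3(BJ)/def2-SVP, 36.4 kcal/mol at M06-2X/6-31G(d), 34.4 kcal/mol at M06-2X/def2-TZVP, 29.1 kcal/mol at PBE0-D3(BJ)/def2-TZVP and 33.4 kcal/mol at ωB97M-V/def2-TZVP.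

B: Measured against the level of the geometries themselves?

A: In electronic energy in the gas phase, the change from B3LYP-D3(BJ)/def2-SVP to M06-2X/6-31G(d)//B3LYP-D3(BJ)/def2-SVP raises the barrier, counted from the reactant at its lowest located minimum, by 8.3 kcal/mol. Then, in electronic energy in the gas phase, the change from B3LYP-D3(BJ)/def2-SVP to M06-2X/def2-TZVP//B3LYP-D3(BJ)/def2-SVP raises the barrier, counted from the reactant at its lowest located minimum, by 6.3 kcal/mol. Then, in electronic energy in the gas phase, the change from B3LYP-D3(BJ)/def2-SVP to PBE0-D3(BJ)/def2-TZVP//B3LYP-D3(BJ)/def2-SVP moves the barrier, counted from the reactant at its lowest located minimum, by 1.0 kcal/mol, which counts as about the same.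

B: Where does the step lead?

A: The step has a reaction energy of -12.2 kcal/mol in electronic energy between the minima at the two ends of the path at ωB97M-V/def2-TZVP//B3LYP-D3(BJ)/def2-SVP in the gas phase. The calculation also holds a reaction energy of -10.3 kcal/mol in electronic energy between the minima at the two ends of the path at B3LYP-D3(BJ)/def2-SVP in the gas phase. The step shows a reaction energy of -18.8 kcal/mol in electronic energy between the separate, relaxed molecules of the two sides at ωB97M-V/def2-TZVP//B3LYP-D3(BJ)/def2-SVP in the gas phase. The blind forecast of -13.0 kcal/mol for the reaction energy in electronic energy between the separate, relaxed molecules of the two sides at ωB97M-V/def2-TZVP//B3LYP-D3(BJ)/def2-SVP in the gas phase came out 5.8 kcal/mol too high.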